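Which bonds have to be made and broken in `C[C:7](=[O:8])[CH:6]=[C:9]=[O:10].FC[C:1]#[CH:4]>>C[c:7]1[o:8][c:1](CF)[cH:4][c:9](=[O:10])[cH:6]1`? The step drawn here, read from left to right, is a [4+2] cycloaddition of an alpha-oxoketene with an alkyne to a 4H-pyran-4-one. You can read the answer off the labels: O8-C1 and C9-C4 are the new bonds, and no bond breaks outright. What do you start from? On the left stands `C[C:7](=[O:8])[CH:6]=[C:9]=[O:10]`, where C7 carries a methyl group and the carbonyl oxygen O8. C7 is joined to C6, which has one hydrogen and a double bond to the ketene carbon C9, and C9 ends in O10. Its partner, `[CH:4]#[C:1]CF`, is an alkyne: C4 is the terminal carbon with one hydrogen, and C1 carries the fluoromethyl group. And on the right? `C[c:7]1[cH:6][c:9](=[O:10])[cH:4][c:1](CF)[o:8]1` is a six-membered ring of five carbons and one oxygen. Where do the multiple bonds of the two reactants end up? O8-C7 drops to a single bond, C6-C9 drops to a single bond, and C7-C6 rises to a double bond. The triple bond C1-C4 becomes a double bond. What sits at the ring atoms? O8 has C7 with its methyl group on one side and C1 with its fluoromethyl group on the other. C9 is the ring's carbonyl carbon, with O10 outside the ring, and C4 and C6 on either side of it each carry one hydrogen. Electronic energies in the gas phase are used throughout; both levels are run on one set of geometries, from B3LYP-D3(BJ)/def2-SVP; a reaction energy is the difference between the separate, relaxed molecules of the two sides. This step's reaction energy reads -60.2 kcal/mol at B3LYP/def2-SVP and -65.7 kcal/mol at B3LYP-D3(BJ)/def2-SVP: a shift of -5.5 kcal/mol. Among the 277 steps counted for this class, the same change of level shifts the reaction energy by -6.0 kcal/mol in the median, by -7.2 kcal/mol to -4.8 kcal/mol in eight of ten; this step, one of those counted, lies inside that span. Given a further step of the class, the class's rule gives that step's reaction energy at B3LYP-D3(BJ)/def2-SVP as the one at B3LYP/def2-SVP less 6.0 kcal/mol; 1.2 kcal/mol is the margin, as far as that span reaches from the median; it is the shift's spread that the margin measures: how near either level comes to the true value is another matter. On this step: -60.2 kcal/mol less 6.0 kcal/mol gives -66.2 kcal/mol; the calculation at B3LYP-D3(BJ)/def2-SVP has -65.7 kcal/mol, 0.5 kcal/mol away, inside the margin.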